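The reactant end of the path holds the two partners, the six-membered ring `COc1nccnn1` and the alkyne `C#CCCOC(C)=O`. As drawn, the whole step is `CO[c:5]1nc[cH:3][n:1][n:8]1.CC(=O)OCC[C:7]#[CH:9]>>CO[c:5]1nc[cH:3][c:7](CCOC(C)=O)[cH:9]1.[N:1]#[N:8]`. The ring holds three nitrogen atoms and three carbon atoms, and N1 and N8 are neighbours in it. C5 carries the methoxy group and is bonded to N8, while C3 carries a hydrogen and is bonded to N1. A third nitrogen and a further carbon atom complete the ring between C5 and C3, so these two carbon atoms stand opposite each other. The alkyne joins C7, which carries a two-carbon chain with the ester group, to the terminal C9, which carries a hydrogen. Across the arrow, C5-C9 and C3-C7 form, while C5-N8 and N1-C3 break. The new ring `CO[c:5]1[cH:9][c:7](CCOC(C)=O)[cH:3]cn1` keeps C5, C3 and the two atoms between them and takes up C9 and C7. N1 and N8 leave the ring as dinitrogen, `N#N`. The methoxy group stays on C5, and the chain stays on C7.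

As drawn, from left to right, this step is a Diels-Alder reaction of a triazine or pyridazine with an alkyne in which dinitrogen leaves in the same kinetic step. From the saddle point the path followed at this level leads down to the aromatic ring and dinitrogen and passes the bicyclic adduct's geometry without stopping at a minimum.

Energies and bond orders now come into the account. Unless something else is named, barriers are counted from the complex of the two partners and given in electronic energy, in the gas phase, at B3LYP-D3(BJ)/def2-SVP. By bond order is meant the Wiberg bond order in the IAO basis, by charge the IAO charge. Four bonds describe the path: the two new ones between C5 and C9 and between C3 and C7, and the two ring bonds C5-N8 and N1-C3. At 2% of the stretch of the path in which the bonds change, the electronic energy at B3LYP-D3(BJ)/def2-SVP in the gas phase is 25.2 kcal/mol above the complex of the two partners, with C5-C9 at 2.41 Å (bond order 0.10), C3-C7 at 2.43 Å (0.10), C5-N8 at 1.35 Å (1.31), N1-C3 at 1.34 Å (1.43).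

How high is the saddle point? The calculation finds a 32.6 kcal/mol barrier above the complex of the two partners, in electronic energy at B3LYP-D3(BJ)/def2-SVP in the gas phase. The same saddle point carries a 32.8 kcal/mol barrier above the complex of the two partners, in electronic energy at ωB97M-V/def2-TZVP//B3LYP-D3(BJ)/def2-SVP in the gas phase.

Where on the path does this transition state lie? 16% of the stretch of the path in which the bonds change lies before the transition state. The four forming and breaking bonds have made 21% of their change in bond order at the transition state, on average: by that measure (under 40% early, over 60% late) it is early; where it lies on the way, in per cent of the stretch, is another measure.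

Do the two new bonds change together or one after the other? Along the path C3-C7 and C5-C9 change together. And the two ring bonds to nitrogen? Along the path N1-C3 and C5-N8 change together.

How do the new bonds and the breaking bonds stand against each other? Along the path C5-N8 lags behind C5-C9. In numbers, C5-C9 reaches half of its change at 27% of the stretch of the path in which the bonds change, and C5-N8 reaches half of its change at 66% of that stretch. The path runs in two stages through a single transition state, with no minimum between them.

The atoms to look at now are N8 and N1, with their bonds to C5 and C3. At 76% of the stretch of the path in which the bonds change, the electronic energy at B3LYP-D3(BJ)/def2-SVP in the gas phase is 16.0 kcal/mol below the complex of the two partners, with C5-C9 at 1.48 Å (bond order 1.10), C3-C7 at 1.46 Å (1.13), C5-N8 at 1.87 Å (0.43), N1-C3 at 1.83 Å (0.49). At 76% of that stretch the path is not yet at its end: the energy there lies 71.8 kcal/mol above the minimum at the product end of the path. The calculation gives a reaction energy of -87.8 kcal/mol between the minima at the two ends of the path, in electronic energy at B3LYP-D3(BJ)/def2-SVP in the gas phase.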